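`[Pd+:6](<-[P:4](C1CCCCC1)(C1CCCCC1)C1CCCCC1)(<-[OH:5][B-:3]1([c:1]2ccc(F)cc2)OCCO1)[c:2]1ncnc2ncn(c21)Cc1ccccc1`

Both sides of this step keep the benzyl-bearing purine on Pd6 through C2, the glycol ring on B3, and the contact between O5 and Pd6. How high is the barrier when the fluorophenyl group passes from B3 to Pd6? Here is the step: `[Pd+:6](<-[P:4](C1CCCCC1)(C1CCCCC1)C1CCCCC1)(<-[OH:5][B-:3]1([c:1]2ccc(F)cc2)OCCO1)[c:2]1ncnc2ncn(c21)Cc1ccccc1>>[Pd:6](<-[OH:5][B:3]1OCCO1)([c:1]1ccc(cc1)F)(<-[P:4](C1CCCCC1)(C1CCCCC1)C1CCCCC1)[c:2]1ncnc2c1n(cn2)Cc1ccccc1`

The drawing shows a transmetalation from a bound boronate. On the left, Pd6 bears a formal positive charge and holds C2 of the purine, and O5 gives both electrons to it. Pd6 carries tricyclohexylphosphine through P4. B3 bears a formal negative charge and holds C1 of the fluorophenyl ring, O5 and both oxygens of the glycol ring. At the start C1 is bound to B3 and already reaches the fourth site on Pd6. On the right, both formal charges are gone. This is one step of the cycle, from a complex taken as already formed. Your answer comes as a forecast from the drawing alone and then the calculation. Both geometries and energies are those of OrbMol v2, a neural network potential.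

A forecaster studied the drawing alone. The forecaster saw a cationic square-planar palladium with the aryl carbon already leaning on it, and judged that the ring through O5 and B3 was preorganised, with little reorganisation needed as the aryl slid across and boron flattened towards a trigonal glycol borane. An electron-rich boron facing an electrophilic palladium pointed to a low barrier, though the forecaster raised it a little, for C1 had to enter the site opposite the strongly held phosphine, under crowding from the cyclohexyl groups. The step was judged to release energy, as the separated charges on metal and boron vanished in the gas phase and a strong metal-aryl bond replaced a weak dative contact. The aryl's place opposite phosphine and the weak donation left to O5 were taken to offset part of that gain. The forecaster therefore placed the saddle point roughly central, perhaps slightly early, with the forming bond already fairly short and the breaking bond moderately stretched.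

Now the calculation. Numbers mean gas-phase electronic energy, counted from the starting form. The path from the start climbs over a barrier of 11.7 kcal/mol. The path was traced from a single starting conformer. The guess for the barrier, 10.0 kcal/mol, proved 1.7 kcal/mol too low. The end lies 1.7 kcal/mol above the start. The guess for end minus start, -12.0 kcal/mol, was 13.7 kcal/mol too low. The end form then faces a return barrier of 10.0 kcal/mol.

Turn now to the geometry. The bond Pd6-C1 is completed, and C1-B3 is lost. Pd6-C1 goes from 2.37 Å in the form it leaves to 2.15 Å at the transition state and to 2.06 Å in the form it reaches. The guess for the forming bond at the saddle point, 2.20 Å, came out 0.05 Å too long. C1-B3 is 1.64 Å in the form it leaves and 2.05 Å in the transition state. On the breaking bond at the transition state the forecaster said 1.90 Å, which is 0.15 Å too short. At the transition state the four atoms on Pd6 pair off, C1 across from P4 and O5 across from C2. The angle P4-Pd6-C1 is 168° in the transition structure and 169° in the form it reaches. The other atoms in the ring come next. The angle C1-Pd6-O5 is 68° in the form it leaves, 79° at the saddle and 89° in the form it reaches. B3-O5 is 1.55 Å in the form it leaves, 1.45 Å in the transition state and 1.39 Å in the form it reaches. Pd6-O5 passes from 2.15 Å in the form it leaves to 2.18 Å in the transition structure. Pd6-P4 is 2.34 Å at the saddle, against 2.28 Å in the form it leaves and 2.39 Å in the form it reaches. The potential approximates ωB97M-V with def2-TZVPD.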